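The bonds to be made and broken are read from the reaction as drawn: `N#CC[N:3]=[N+:7]=[N-:8].CC[C:9]#[C:5]C(=O)OC>>CC[c:9]1[n:8][n:7][n:3](CC#N)[c:5]1C(=O)OC`. As drawn, from left to right, this step is a 1,3-dipolar cycloaddition of an azide to an alkyne. Two bonds are to be made, N3-C5 and N8-C9, and each joins an end of the azide chain to a carbon of the alkyne. No atom pair bonded on the left is parted on the right, and no bond breaks. The left side holds two molecules. The azide `N#CC[N:3]=[N+:7]=[N-:8]` is a chain of three nitrogens, N3, N7 and N8, drawn with a positive formal charge on N7 and a negative one on N8. Its N3 carries a cyanomethyl group, a methylene bearing the cyano group. The alkyne `CC[C:9]#[C:5]C(=O)OC` has its triple bond between C5 and C9; C5 carries the methyl ester group and C9 an ethyl group. The right side holds one molecule, `CC[c:9]1[n:8][n:7][n:3](CC#N)[c:5]1C(=O)OC`, with no formal charges. It is a triazole, a five-membered ring of three nitrogens and two carbons. In it the new bond N3-C5 places the cyanomethyl-bearing nitrogen next to the ester-bearing carbon, and the new bond N8-C9 places the terminal nitrogen of the former chain next to the ethyl-bearing carbon. The former triple bond C5-C9 is now a ring bond. Throughout this class two molecules become one; both reaction energies are taken between the separate, relaxed molecules of the two sides, the reactant side's energy being taken off the product side's; energies, geometries and harmonic frequencies alike come from B3LYP-D3(BJ)/def2-SVP, gas phase; free energies are for ideal gases at 298.15 K, each species at 1 atm. A correction of +20.6 kcal/mol leads from this step's reaction energy of -79.9 kcal/mol in electronic energy to -59.3 kcal/mol in free energy. The entropy term alone comes to +17.2 kcal/mol: the product is one molecule where two moved and turned freely, and that motion is now vibration; the rest of the correction, +3.4 kcal/mol, is zero-point energy and thermal enthalpy. Whatever the class, over 22,021 computed steps in which two molecules become one, the largest with 28 non-hydrogen atoms, the corrections have their median at +18.1 kcal/mol; +16.1 kcal/mol to +19.7 kcal/mol holds four in five; for a similar step of a class not counted here: add 18.1 kcal/mol to its electronic reaction energy; margin 2.0 kcal/mol. The margin is too narrow for some kinds of joining, though, whose correction is only about 15 kcal/mol. In this class by itself 427 steps are counted: a median correction of +18.3 kcal/mol, with four in five from +16.9 kcal/mol to +19.8 kcal/mol; the step told here stands over that range. With the class known, add 18.3 kcal/mol to a further step's electronic reaction energy to get the one in free energy, with a margin of 1.5 kcal/mol (how far that range reaches from its median); the two margins come from how far the corrections scatter; the error of the level itself is in neither. Worked on this step, the rule by the count of molecules gives -61.8 kcal/mol; computed: -59.3 kcal/mol; 2.5 kcal/mol apart, outside the count's margin of 2.0 kcal/mol. The class's rule on this step: -79.9 kcal/mol plus 18.3 kcal/mol gives -61.6 kcal/mol, 2.3 kcal/mol from the computed -59.3 kcal/mol, outside the class's margin of 1.5 kcal/mol; on this step the class's rule is the closer of the two.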